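`C=C/[CH:5]=[N+:9](\C)[CH2-:7].N#CC[CH:8]=[CH2:3]`

Five atoms make the ring in which the bonds change: C5, N9, C7, C3 and C8. I start by walking round it and placing each atom in its molecule.

One partner is `C=C/[CH:5]=[N+:9](\C)[CH2-:7]`. Its reacting unit has three atoms: C5, N9 and C7. C5 is double-bonded to N9 and carries a vinyl group. N9 carries a methyl group and the formal positive charge. C7 is a methylene end with the formal negative charge.

The other partner is `N#CC[CH:8]=[CH2:3]`. Its double bond joins C8 and C3. C8 carries the cyanomethyl group. C3 is a bare methylene end.

Now I pair the ends. C5 goes to C8. C7 goes to C3. That closes the ring and gives `C=C[C@@H:5]1[N:9](C)[CH2:7][CH2:3][C@H:8]1CC#N`. I read this drawing atom by atom. The methyl group stays on N9, the vinyl group stays on C5, and the cyanomethyl group stays on C8. C5 and C8 are the two stereocentres as drawn. The formal charges on N9 and C7 are gone.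

As drawn, from left to right, this step is a 1,3-dipolar cycloaddition of an azomethine ylide to an alkene.

I write down the bond changes. C5-C8 is a new bond. C7-C3 is a new bond. C5-N9 drops to a single bond. C8-C3 drops to a single bond. The calculation treats the exo transition state.

That leaves three questions. Where on the path does the transition state lie? How high is it? Do C5-C8 and C7-C3 change together, or one after the other?

I fix my terms before I walk the path. Unless something else is named, an energy here is an electronic energy at B3LYP-D3(BJ)/def2-SVP in the gas phase, and a barrier is counted from the complex of the two partners. For the bonds, the bond orders are of Wiberg's kind, in the IAO basis and the charges are IAO charges.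

I go to the saddle point. The transition state comes at 32% of the stretch of the path in which the bonds change. Judged by how far the bond changes have come, the transition state is early.

Now its height. The saddle point carries a barrier of 2.6 kcal/mol in electronic energy above the complex of the two partners at B3LYP-D3(BJ)/def2-SVP in the gas phase. The same structure carries a barrier of 3.6 kcal/mol in electronic energy above the complex of the two partners at ωB97M-V/def2-TZVP//B3LYP-D3(BJ)/def2-SVP in the gas phase.

I move past the saddle point. I look at the two gaps that have to close, the one between C5 and C8 and the one between C7 and C3. At 50% of the stretch of the path in which the bonds change the electronic energy at B3LYP-D3(BJ)/def2-SVP in the gas phase is 0.6 kcal/mol below the complex of the two partners, with C5-C8 at 2.37 Å (bond order 0.38), C7-C3 at 2.10 Å (0.55).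

Now the last question, on how the two new bonds share the stretch. Along the path the bonds change in one stage. I take the count bond by bond. C5-C8 is half changed at 59% of the stretch of the path in which the bonds change. C7-C3 is half changed at 47% of that stretch.

I check the same two gaps once more, at the last point I take. At 96% of the stretch of the path in which the bonds change the electronic energy at B3LYP-D3(BJ)/def2-SVP in the gas phase is 38.6 kcal/mol below the complex of the two partners, with C5-C8 at 1.80 Å (bond order 0.84), C7-C3 at 1.58 Å (0.96).

At 96% of that stretch the path is not yet at its end: the energy there lies 9.6 kcal/mol above the minimum at the product end of the path. The calculation gives a reaction energy in electronic energy between the minima at the two ends of the path at B3LYP-D3(BJ)/def2-SVP in the gas phase that comes to -48.2 kcal/mol. For steps of this kind the more reliable ωB97M-V/def2-TZVP puts the reaction energy about 9 kcal/mol lower than B3LYP-D3(BJ)/def2-SVP does, which would make it about -57 kcal/mol for this step.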